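Start with the groups in `CO[CH:3]=[C:6]=O.CC(C)[C:7](C)=[C:9]=O>>CO[C@H:3]1[C:6](=O)[C@:7](C)(C(C)C)[C:9]1=O`: a methoxy group and one hydrogen sit on C3, and a methyl group and an isopropyl group sit on C7. The step drawn here, read from left to right, is a [2+2] cycloaddition of two ketenes to a cyclobutane-1,3-dione. The molecule `CO[CH:3]=[C:6]=O` is a ketene whose end carbon C3 is double-bonded to C6, and C6 carries a double bond to oxygen. The molecule `C[C:7](=[C:9]=O)C(C)C` is also a ketene, with C7 as its end carbon, double-bonded to C9, which carries the oxygen. The methoxy-bearing carbon C3 bonds to C9, the oxygen-bearing carbon of the other ketene, and the methyl- and isopropyl-bearing carbon C7 bonds to C6. C3-C9 forms and C6-C7 forms. C3-C6 drops to a single bond, and C7-C9 drops to a single bond. The product `CO[C@H:3]1[C:6](=O)[C@:7](C)(C(C)C)[C:9]1=O` is a four-membered carbon ring in which the ketone carbons C6 and C9 stand opposite each other, with C3 and C7 between them. Both C3 and C7 are drawn with a defined configuration in the product. Every barrier here is an electronic energy at B3LYP-D3(BJ)/def2-SVP; every structure stays as optimised in the gas phase; a solvent model changes the energy alone; each barrier stands above the separated molecules. This step's barrier stands at 12.9 kcal/mol in the gas phase and at 11.4 kcal/mol in a conductor-like polarizable continuum model of toluene, and the shift is -1.5 kcal/mol. Taking the 51 counted steps of the class together, the same change of medium shifts the barrier by -2.5 kcal/mol in the median, and by -3.5 kcal/mol to -1.7 kcal/mol in eight of ten; this step is one of the counted; it lies above that span. Turning to a further step of this class, the barrier in the conductor-like model of toluene is estimated as the one in the gas phase less 2.5 kcal/mol, the margin being 1.0 kcal/mol, the span's greatest distance from the median; what the margin covers is the shift's spread among the counted steps, not a model's error. With this step's own numbers the rule reads 12.9 kcal/mol less 2.5 kcal/mol, or 10.4 kcal/mol, beside 11.4 kcal/mol computed in the conductor-like model of toluene; the gap, 1.0 kcal/mol, lies inside the margin; had nothing been taken off, 1.5 kcal/mol would lie between the two; the margin goes by the span's longer side, so a step past the end that lies nearer the median may still be inside it.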